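Which groups sit at the reacting atoms? In `Cl[C:8]#[N+:7][N-:6]c1ccccc1.Fc1cccc([C:9]#[CH:1])c1>>Fc1cccc(-[c:9]2[c:8](Cl)[n:7][n:6](-c3ccccc3)[cH:1]2)c1`, a chlorine sits on C8 and a phenyl ring on N6, with N7 between them. On the other partner, a phenyl ring carrying fluorine meta to the alkyne sits on C9, and a hydrogen sits on C1.

As drawn, from left to right, this step is a 1,3-dipolar cycloaddition of a nitrile imine to an alkyne.

What is each molecule? On the left stand two. `Cl[C:8]#[N+:7][N-:6]c1ccccc1` is the nitrile imine, a chain of C8, N7 and N6, drawn with a triple bond at C8-N7, a single bond at N7-N6, a positive formal charge on N7 and a negative one on N6. `[CH:1]#[C:9]c1cccc(F)c1` is the alkyne, with its triple bond at C9-C1 and C1 at the end of the chain. On the right stands one molecule, `Fc1cccc(-[c:9]2[cH:1][n:6](-c3ccccc3)[n:7][c:8]2Cl)c1`, which holds a new five-membered ring of three carbons and two nitrogens. Its ring runs C9, C8, N7, N6, C1 and back to C9, and it is drawn with no formal charge.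

Which bonds are new? Two bonds form. C8-C9 joins the carbon bearing chlorine to the carbon bearing the fluorinated ring. N6-C1 joins the nitrogen bearing phenyl to the carbon bearing hydrogen.

Which bonds are gone? Both drawn triple bonds are gone, the one at C8-N7 and the one at C9-C1. On the right, each of these atom pairs is joined by a ring bond.

All energies are electronic energies in the gas phase; the geometries come from B3LYP-D3(BJ)/def2-SVP and stay the same at both levels; by reaction energy is meant the difference between the separate, relaxed molecules of the two sides. This step's reaction energy reads -111.9 kcal/mol at M06-2X/def2-TZVP and -116.2 kcal/mol at ωB97M-V/def2-TZVP; the shift is -4.3 kcal/mol. Within the class, over 384 counted steps, the median shift is -4.0 kcal/mol and eight of ten fall between -5.1 kcal/mol and -3.1 kcal/mol; among those counted, this step lies inside that span. As to a further step of the class, its reaction energy at M06-2X/def2-TZVP less 4.0 kcal/mol stands for the one at ωB97M-V/def2-TZVP, with a margin of 1.1 kcal/mol, as far as that span reaches from the median; that margin is on the change of level alone. This step by the rule: -111.9 kcal/mol less 4.0 kcal/mol comes to -115.9 kcal/mol; at ωB97M-V/def2-TZVP the calculation gives -116.2 kcal/mol; the two values lie 0.3 kcal/mol apart, inside the margin.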